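How far apart do two kinds of calculation put the barrier of this step, and what do I allow for on a next step of its class?

Start with the bonds that have to be made in `C/[N:7]=[N+:6](\C)[N-:2]C(=O)C(F)(F)F.N#C[C:1](C#N)=[CH2:8]>>C[N:7]1[N:6](C)[N:2](C(=O)C(F)(F)F)[C:1](C#N)(C#N)[CH2:8]1`: N7-C8 and N2-C1 are new, and no bond is lost outright. The step drawn here, read from left to right, is a 1,3-dipolar cycloaddition of an azimine to an alkene.

Read the azimine, `C/[N:7]=[N+:6](\C)[N-:2]C(=O)C(F)(F)F`, along its chain of three nitrogen atoms. At one end stands N7, which carries a methyl group and is joined to N6 by a double bond. In the middle stands N6, which carries the formal positive charge and another methyl group. At the other end stands N2, joined to N6 by a single bond as drawn. N2 carries the formal negative charge and a trifluoroacetyl group, a carbonyl carbon with a trifluoromethyl group on it.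

The alkene, `[CH2:8]=[C:1](C#N)C#N`, has two different ends. C8 is a methylene end with two hydrogens, and C1 bears two cyano groups and no hydrogen. The pairing as drawn is N7 with C8 and N2 with C1, so each end of the chain is joined to one end of the alkene. Two further bonds change in the same step: N7-N6 drops to a single bond, and C8-C1 drops to a single bond.

The product, `C[N:7]1[CH2:8][C:1](C#N)(C#N)[N:2](C(=O)C(F)(F)F)[N:6]1C`, holds a new ring of five atoms, N7, N6, N2, C1 and C8, with single bonds all the way round and no formal charge on any nitrogen. N7 and N6 keep their methyl groups, N2 its trifluoroacetyl group, C1 its two cyano groups and C8 its two hydrogens.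

Electronic energies in the gas phase, barriers from the complex of the two partners; both levels on geometries from B3LYP-D3(BJ)/def2-SVP. A complex of the two molecules lies 15.6 kcal/mol below them at B3LYP-D3(BJ)/def2-SVP, and the saddle point 0.1 kcal/mol below them: counted from the separated molecules the barrier would be negative, so the barriers here count from the complex. One caution: in a basis of this size each partner borrows the other's basis functions once the two are close, which lowers the complex and the transition state by a few kcal/mol against the separated molecules (basis-set superposition). 15.5 kcal/mol at B3LYP-D3(BJ)/def2-SVP, 18.9 kcal/mol at B3LYP-D3(BJ)/def2-TZVP: this step's barrier moves by +3.4 kcal/mol between the two. For that change the class's median is +2.9 kcal/mol over 186 steps computed alike; eight of ten lie between +2.0 kcal/mol and +3.9 kcal/mol; this step lies inside that span. In eight of ten or more of these steps the class's median, added to the barrier at B3LYP-D3(BJ)/def2-SVP, gave the barrier at B3LYP-D3(BJ)/def2-TZVP to within 1.0 kcal/mol: on a next step of the class computed alike allow for that much. On this step itself 15.5 kcal/mol with the median added gives 18.4 kcal/mol, 0.5 kcal/mol from the 18.9 kcal/mol at B3LYP-D3(BJ)/def2-TZVP: within that allowance; with nothing added the two barriers lie 3.4 kcal/mol apart; this step is itself among the 186 steps counted.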